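Here is what we have on the board: `C1C[C@@H]2[C@H]3[C@H](OCC3=C([C@H:8]1[C@@:7]1([CH3:6])[CH2:1][CH2:4][CH2:9][C:10]([CH2:2]1)([CH3:3])[CH3:5])C)O[C@H]2OC(C)=O`. We begin at the acetate and step through its ester oxygen onto a ring carbon that also carries a ring oxygen. That oxygen leads us to an acetal carbon shared by two fused oxygen-bearing rings, and from there a second ring oxygen and a methylene walk us to a carbon-carbon double bond whose far carbon carries a methyl. The next atom along the carbocycle is C8, a methine, and C8 holds the whole substituent through its bond to C7. C7 is quaternary: it carries the methyl C6 and sits in the ring C7-C1-C4-C9-C10-C2, where C10 carries the methyls C3 and C5. We keep our eyes on C7 and C10, the ring carbons without hydrogen, and on the methylene C2 between them. What happens here is a cyclohexane ring leaving its chair. The chair is the one in which C8 on C7 is equatorial, C6 on C7 is axial, C5 on C10 is equatorial and C3 on C10 is axial. The path starts from this chair, which need not be the lower one. The geometries and energies were computed with OrbMol v2, which is a neural network potential.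

The forecaster saw that C7 and C10 were crowded centres joined through the single methylene C2, which set the axial methyls C6 and C3 on the same face, pressing directly against each other. That clash, the forecaster reasoned, already strained the starting chair, and the large substituent at C8 had to stay equatorial, so the ring had no easy way to avoid it. Twisting looked like an escape: as the torsions around C2 opened, C6 and C3 splayed apart, and the forecaster placed the twist-boat well below its usual gap above the chair in a plain ring. The barrier, it was judged, ought to fall by less than the end point, because part of the ring flattened on the way up, and eclipsing around quaternary centres carrying methyl groups cost extra. The forecaster mistakenly thought that the bulky group on C7 also had to swing past the hydrogen on C8 and the ring methyl beside it, both in fact parts of that same group, and so added further cost. Partial relief of the axial clash was taken to offset this, and the forecast settled on a barrier a little under the normal one, with C5 and C8 mainly moving outward as spectators.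

Now we put the calculation beside that forecast, beginning with the shapes. The ring begins as a chair and finishes as a twist-boat. The total pucker of the ring is 0.54 Å in the chair, 0.57 Å at the transition state and 0.70 Å in the twist-boat. Values are gas-phase electronic energy, counted from the first minimum. The climb to the saddle point costs a barrier of 8.0 kcal/mol. A single starting conformer stands behind the barrier. The guess for the barrier, 8.8 kcal/mol, ended up 0.8 kcal/mol too high. The end lies 3.6 kcal/mol above the start. The guess for end minus start, 3.2 kcal/mol, ended up 0.4 kcal/mol too low. The potential approximates ωB97M-V in def2-TZVPD. We also write up a return barrier of 4.4 kcal/mol. The inverted chair lies beyond this step and was not calculated.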